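Methyl on one ring carbon, hydrogen on the other, and methoxy on one alkyne carbon: these groups stand at the reacting atoms of `C[c:2]1[n:3][n:11][cH:4][n:9][n:8]1.CO[C:6]#[CH:10]>>CO[C:6]1=[CH:10][C@@H:4]2[N:11]=[N:3][C@@:2]1(C)[N:8]=[N:9]2`. The step drawn here, read from left to right, is a Diels-Alder reaction of an azine with an alkyne.

Which molecule brings what? The azine `C[c:2]1[n:3][n:11][cH:4][n:9][n:8]1` is a six-membered ring of four nitrogens and two carbons. Its carbons are C2, which bears the methyl group, and C4, which bears a hydrogen; they stand opposite each other in the ring. The alkyne `[CH:10]#[C:6]OC` has the methoxy group on C6 and a hydrogen on C10.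

Which bonds change? Two bonds form: C2-C6, between the carbons bearing methyl and methoxy, and C4-C10, between the two carbons bearing hydrogen. C6-C10 goes from a triple to a double bond. N3-N11 and N8-N9 each rise to a double bond, and C2-N3, C2-N8, C4-N9 and C4-N11 each drop to a single bond.

What is new in the product? The product `CO[C:6]1=[CH:10][C@H:4]2[N:9]=[N:8][C@:2]1(C)[N:3]=[N:11]2` is bicyclic, with C2 and C4 as bridgeheads linked by three bridges of two atoms each. Each bridgehead now has four single bonds.

Barriers from the separated molecules, in electronic energy, in the gas phase, on geometries optimised at B3LYP-D3(BJ)/def2-SVP. At B3LYP/def2-SVP this step's barrier is 21.0 kcal/mol, at B3LYP-D3(BJ)/def2-SVP 13.3 kcal/mol: a move by -7.7 kcal/mol. Computed alike, 182 steps of its class show a median move of -9.1 kcal/mol; eight of ten of those steps lie between -10.9 kcal/mol and -7.2 kcal/mol: this step lies inside that span. On a next step computed alike the B3LYP/def2-SVP barrier and the class's median together estimate the barrier that B3LYP-D3(BJ)/def2-SVP would give, allowance 1.9 kcal/mol: of the steps counted, eight of ten or more bear that out. 7.7 kcal/mol is this step's miss with nothing added, 1.4 kcal/mol its miss with the median added (21.0 kcal/mol gives 11.9 kcal/mol, against 13.3 kcal/mol at B3LYP-D3(BJ)/def2-SVP); the second is within the allowance. This step is itself among the 182 steps counted.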